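Look at what is drawn: `C1[C@H](C(=C([C@@H]2[C@H]([C:4](C(=O)O2)=[CH2:6])CCC(=O)C)C1=O)C)OC(=O)C.C1CCCC[CH:2]1>>[C@H]1(CCC(=O)C)[C:4]([CH2:6][CH:2]2CCCCC2)C(O[C@@H]1C1=C(C)[C@@H](CC1=O)OC(=O)C)=O`. C6 is a methylene carbon, doubly bonded to C4 and carrying two hydrogens. C4 bears no hydrogen. One of its neighbours is the carbonyl carbon of the ring ester, the other a ring carbon with a chain that carries a ketone. C2 is the radical carbon of the cyclohexyl radical, holding one hydrogen between two ring methylene groups. The drawing shows an attack of a carbon radical at the unsubstituted end of an alkene that bears a carbonyl group. One new bond forms, C6-C2. C6-C4 becomes a single bond. In the product the unpaired electron sits on C4, which is bonded to the carbonyl carbon of the ring ester.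

That leaves two questions about geometry. How close are C6 and C2 in the transition structure, and how much of its double-bond length has C6-C4 given up there? In the reactant the calculation gives C6-C4 of length 1.32 Å at the reactant end of the path. The saddle point shows C6-C2 at 2.35 Å at the transition state, alongside C6-C4 measuring 1.35 Å at the saddle. The optimised product has C6-C2 measuring 1.55 Å at the product end of the path, alongside C6-C4 measuring 1.48 Å at the path's end.

Now for what a synthetic chemist asks next: how high does the barrier lie, and where does the step finish? For the energies, barriers start from the partners' complex, in gas-phase free energy (298 K, 1 atm, low modes after Grimme). The neural network potential OrbMol v2 supplied geometries and energies. The calculation yields a 6.4 kcal/mol barrier for this addition. For the step as a whole, the computed result is a reaction energy that comes to -24.5 kcal/mol between the path's two minima. The barrier counts from a single conformer and arrangement of the partners, and a lower one is not ruled out. The potential stands in for ωB97M-V/def2-TZVPD.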